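Notes to self: azide plus vinyl selenide. The two partners are `Clc1ccc([N:3]=[N+:4]=[N-:1])cc1` and `C[Se][CH:9]=[CH2:7]`. On the azide, N3 carries the chlorophenyl ring, N4 is the central nitrogen with the formal plus charge, and N1 is the bare terminal nitrogen with the formal minus charge. On the alkene, C9 carries the methylseleno group and one hydrogen, and C7 is the unsubstituted methylene end. The two ends of the azide differ and the two ends of the alkene differ, so two orientations are open.

Both routes form two new bonds and close a ring of five atoms from N1, N4, N3, C7 and C9. In both, C9-C7 drops to a single bond and N3-N4 drops to a single bond. What separates them is who bonds to whom. I'll call them by what they join. The substituted carbon at substituted nitrogen path is `Clc1ccc([N:3]=[N+:4]=[N-:1])cc1.C[Se][CH:9]=[CH2:7]>>C[Se][C@@H:9]1[N:3](c2ccc(Cl)cc2)[N:4]=[N:1][CH2:7]1`: N3-C9 forms and N1-C7 forms, giving `C[Se][C@H]1CN=NN1c1ccc(Cl)cc1`, where the seleno carbon is bonded directly to the aryl-bearing nitrogen. The substituted carbon at terminal nitrogen path is `Clc1ccc([N:3]=[N+:4]=[N-:1])cc1.C[Se][CH:9]=[CH2:7]>>C[Se][C@H:9]1[N:1]=[N:4][N:3](c2ccc(Cl)cc2)[CH2:7]1`: N3-C7 forms and N1-C9 forms, giving `C[Se][C@@H]1CN(c2ccc(Cl)cc2)N=N1`, where the aryl-bearing nitrogen is bonded to the ring methylene.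

What should happen, going by the structures alone? The forecaster reasoned that the methylseleno group would make the alkene electron-rich, and that the alkene would act as the nucleophile toward the azide. It reasoned that C7 should attack N1, since the alkene's highest occupied orbital should have its largest lobe at C7 and N1 should be the electrophilic end of the dipole. Positive character should then build on C9, where lone-pair donation from selenium would stabilize it. C9 should then close onto N3, and the forecaster thought that nitrogen best able to donate its developing lone pair toward the cationic carbon. The reverse orientation would put C9 next to N1 and would send C7 onto N3, which the forecaster judged less electrophilic. In that orientation the selenium should not line up with the bond formed first. The forecaster expected that the substituted carbon at substituted nitrogen path would have the lower barrier, and it guessed a size for the gap.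

Convention for these notes: the level is ωB97M-V/def2-TZVP//B3LYP-D3(BJ)/def2-SVP in the gas phase, the energies are given in electronic energy and a barrier is counted from the separated molecules, unless something else is named. On the order of the barriers: the blind forecast that the substituted carbon at substituted nitrogen path would have the lower barrier holds: the barrier in electronic energy above the separated molecules at ωB97M-V/def2-TZVP//B3LYP-D3(BJ)/def2-SVP in the gas phase on the substituted carbon at terminal nitrogen path, 21.0 kcal/mol, is higher than that on the substituted carbon at substituted nitrogen path, 19.7 kcal/mol. The blind forecast of 3.0 kcal/mol for the gap by which the substituted carbon at substituted nitrogen path would lie below the other, both barriers taken in electronic energy above the separated molecules at ωB97M-V/def2-TZVP//B3LYP-D3(BJ)/def2-SVP in the gas phase, came out 1.7 kcal/mol too large, which counts as a hit.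

Now the saddle points. By bond order is meant the Wiberg bond order in the IAO basis, at B3LYP-D3(BJ)/def2-SVP. Start on the way to `C[Se][C@H:9]1[CH2:7][N:1]=[N:4][N:3]1c1ccc(Cl)cc1`, where the optimised structure shows lengths of 2.27 Å for N3-C9 and 2.04 Å for N1-C7 at the transition state of the substituted carbon at substituted nitrogen path. Set the two new bonds against each other and at the transition state of the substituted carbon at substituted nitrogen path, N3-C9 is less advanced than N1-C7. On the way to `C[Se][C@@H:9]1[CH2:7][N:3](c2ccc(Cl)cc2)[N:4]=[N:1]1`, the saddle point shows lengths of 2.12 Å for N3-C7 and 2.16 Å for N1-C9 at the transition state of the substituted carbon at terminal nitrogen path. Asking the same of this pair, N3-C7 and N1-C9 are about equally far along at the transition state of the substituted carbon at terminal nitrogen path.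

Side by side, the barrier in electronic energy above the separated molecules at ωB97M-V/def2-TZVP//B3LYP-D3(BJ)/def2-SVP in the gas phase of the substituted carbon at terminal nitrogen path lies 1.3 kcal/mol above that of the substituted carbon at substituted nitrogen path. The substituted carbon at substituted nitrogen path is favoured over the substituted carbon at terminal nitrogen path, of the paths computed.

What sets the two saddle points apart? Take position on the path: the transition state is early in both paths. As for bond-order progress, the mean share of their change in bond order that the two forming bonds have made at the transition state of the substituted carbon at substituted nitrogen path, 35%, and that at the transition state of the substituted carbon at terminal nitrogen path, 35%, are about the same. On synchronicity, the synchronicity at the transition state of the substituted carbon at terminal nitrogen path, 1.00, is larger than that at the transition state of the substituted carbon at substituted nitrogen path, 0.77. Turning to the products, the reaction energy in electronic energy between the separate, relaxed molecules of the two sides at ωB97M-V/def2-TZVP//B3LYP-D3(BJ)/def2-SVP in the gas phase on the substituted carbon at substituted nitrogen path, -31.8 kcal/mol, and that on the substituted carbon at terminal nitrogen path, -31.2 kcal/mol, are about the same. Beside these I note a second pair of barriers: the barrier in electronic energy above the separated molecules at B3LYP-D3(BJ)/def2-SVP in the gas phase on the substituted carbon at substituted nitrogen path, 12.6 kcal/mol, is lower than that on the substituted carbon at terminal nitrogen path, 15.0 kcal/mol.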